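Notes on this step, starting with what sits at the reacting atoms in the drawn reaction `[NH:4]=[CH2:2].C#[C:8][C:3](=O)[NH2:5]>>C#[C:8][CH2:2][NH2:4].O=[C:3]=[NH:5]`. In `[NH:4]=[CH2:2]`, methanimine, C2 carries two hydrogens and N4 carries H5's future neighbour, a single hydrogen, and there are no substituents on the carbon-nitrogen double bond. In `C#[C:8][C:3](=O)[NH2:5]`, propiolamide, C3 is the amide carbon: it carries the oxygen, N5 and C8. C8 is the inner carbon of the ethynyl group and bears no hydrogen; the outer alkyne carbon bears one. N5 carries H5 and one further hydrogen. All four species as drawn are neutral, with two molecules going in and two coming out of this one step. By its class are meant the steps of two public data sets, computed anew, that share its pattern of bonds formed, broken and changed in order between the same elements.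

Now the changes. Two bonds form: C2-C8 and N4-H5. Two bonds break: C8-C3 and H5-N5. So the ethynyl group passes from C3 to C2, and H5 passes from N5 to N4, in the same step. C2-N4 drops to a single bond. N5-C3 rises to a double bond. The carbon-oxygen double bond at C3 and the alkyne triple bond are drawn the same on both sides of the arrow. At the saddle point the reacting atoms form a ring of six atoms, running C2, C8, C3, N5, H5, N4 and back to C2. New in `C#[C:8][CH2:2][NH2:4]`, propargylamine, is the carbon-carbon bond at C2, which now bears the ethynyl group, and an amino nitrogen N4 with two hydrogens. New in `[NH:5]=[C:3]=O`, isocyanic acid, is C3 with two double bonds, one to oxygen and one to N5, which bears one hydrogen.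

Geometries from B3LYP-D3(BJ)/def2-SVP; on them electronic energies in the gas phase, barriers from the separated molecules. The barrier of this step: 38.9 kcal/mol at B3LYP/def2-SVP; 34.2 kcal/mol at B3LYP-D3(BJ)/def2-SVP; the move, -4.7 kcal/mol. For that change the class's median is -7.2 kcal/mol over 88 steps computed alike; eight of ten lie between -8.4 kcal/mol and -5.7 kcal/mol; this step lies over the upper end of that span. In eight of ten or more of these steps the class's median, added to the barrier at B3LYP/def2-SVP, gave the barrier at B3LYP-D3(BJ)/def2-SVP to within 1.5 kcal/mol: on a next step of the class computed alike allow for that much. On this step itself 38.9 kcal/mol with the median added gives 31.7 kcal/mol, 2.5 kcal/mol from the 34.2 kcal/mol at B3LYP-D3(BJ)/def2-SVP: outside that allowance; taken as it is, the barrier at B3LYP/def2-SVP misses that at B3LYP-D3(BJ)/def2-SVP by 4.7 kcal/mol; this step is one of the 88 steps counted.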